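The question: which bonds change in `C[C:1](=O)[OH:9].C[CH:5]=[CH2:8]>>C[C:1](=O)[CH2:8][CH:5](C)[OH:9]`, what is its barrier in two kinds of calculation, and what does that carry over to a next step of its class? In acetic acid, `C[C:1](=O)[OH:9]`, the carboxyl carbon C1 carries a methyl group, a doubly bonded oxygen and the hydroxyl group with O9; in propene, `[CH2:8]=[CH:5]C`, the inner alkene carbon C5 carries a methyl group and one hydrogen, and its neighbour C8 is a methylene end. What changes in this step is this: a carbon-carbon bond forms, a carbon-oxygen bond forms, a carbon-oxygen bond breaks and a carbon-carbon double bond becomes a single bond; the class of this step holds steps that start from two molecules, taken from a public data set and computed anew, that share one pattern of such changes with it. For the class it counts which bonds change and which of them share an atom, nothing else in the molecules; no member has more than 10 non-hydrogen atoms. The new bonds go to the two ends of the alkene. C1-C8 forms, joining the carboxyl carbon to the methylene end. O9-C5 forms and C1-O9 breaks, so the hydroxyl group passes as a whole from C1 to C5. C5-C8 drops to a single bond. At the saddle point, C1, C8, C5 and O9 form a ring of four atoms. The product, `C[C:1](=O)[CH2:8][CH:5](C)[OH:9]`, is a hydroxy ketone: C1 now bears the methyl group, the carbonyl oxygen and C8, and C5 bears O9, a methyl group, C8 and one hydrogen. Gas phase, electronic energies, barriers from the separated molecules; the geometries come from B3LYP-D3(BJ)/def2-SVP. 57.4 kcal/mol at M06-2X/def2-TZVP, 55.2 kcal/mol at ωB97M-V/def2-TZVP: this step's barrier moves by -2.2 kcal/mol between the two. Of its class 179 steps are computed alike: for them that move has a median of -2.8 kcal/mol, and eight of ten lie between -4.1 kcal/mol and -1.7 kcal/mol: this step lies inside that span. What carries over to a next step computed alike is the barrier at M06-2X/def2-TZVP plus the class's median, with an allowance of 1.3 kcal/mol, as an estimate of the barrier at ωB97M-V/def2-TZVP: in the class itself that held for eight of ten or more of the steps. For this step the sum of 57.4 kcal/mol and the median is 54.6 kcal/mol; the barrier at ωB97M-V/def2-TZVP is 55.2 kcal/mol, 0.6 kcal/mol away, within the allowance; without the median the distance is 2.2 kcal/mol. The 179 steps counted include this step.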